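`O=C[C:5]1=[CH:7][C@H:6]([SiH3:4])[CH:9]=[CH:8]1`

Si4-C9 has to be made and Si4-C6 has to be broken in this step: `O=C[C:5]1=[CH:7][C@H:6]([SiH3:4])[CH:9]=[CH:8]1>>O=C[C:5]1=[CH:8][C@@H:9]([SiH3:4])[CH:6]=[CH:7]1`. Reading it as a synthetic chemist, I see a five-membered carbon ring with an aldehyde group on C5, and silicon on C6, which also keeps one hydrogen. On the left, C5-C7 and C9-C8 are the ring's double bonds. On the right, silicon stands on C9, the ring neighbour of C6. To get there, C6-C7 rises to a double bond and C8-C5 rises to a double bond, while C9-C8 drops to a single bond and C5-C7 drops to a single bond. The aldehyde group stays on C5. As drawn, from left to right, this step is a [1,5]-sigmatropic shift of a silyl group around a cyclopentadiene ring.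

I want two things from a step like this one. How much energy does silicon need to get from C6 to C9? And how much does that figure depend on the method behind it? The saddle point and the minima on both sides were optimised at B3LYP-D3(BJ)/def2-SVP, and every other level here is a single point on those geometries. The level is B3LYP-D3(BJ)/def2-SVP in the gas phase and the energies are given in electronic energy, unless something else is named; a barrier is counted from the reactant at its lowest located minimum.

Three single points stand beside the geometry's own level, and I take the shifts on their own to begin with. For the opening one, in electronic energy in the gas phase, the change from B3LYP-D3(BJ)/def2-SVP to M06-2X/def2-TZVP//B3LYP-D3(BJ)/def2-SVP lowers the barrier, counted from the reactant at its lowest located minimum, by 2.6 kcal/mol. Turning to the next, in electronic energy in the gas phase, the change from B3LYP-D3(BJ)/def2-SVP to PBE0-D3(BJ)/def2-SVP//B3LYP-D3(BJ)/def2-SVP lowers the barrier, counted from the reactant at its lowest located minimum, by 2.4 kcal/mol. For the third, in electronic energy in the gas phase, the change from B3LYP-D3(BJ)/def2-SVP to ωB97X-D/6-311+G(d,p)//B3LYP-D3(BJ)/def2-SVP moves the barrier, counted from the reactant at its lowest located minimum, by 0.3 kcal/mol, which counts as about the same.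

Now the heights themselves, in the same sequence. Getting silicon across the ring edge costs a 14.2 kcal/mol barrier in electronic energy above the reactant at its lowest located minimum at B3LYP-D3(BJ)/def2-SVP in the gas phase. The opening single point has an 11.6 kcal/mol barrier in electronic energy above the reactant at its lowest located minimum at M06-2X/def2-TZVP//B3LYP-D3(BJ)/def2-SVP in the gas phase. Next in line stands an 11.8 kcal/mol barrier in electronic energy above the reactant at its lowest located minimum at PBE0-D3(BJ)/def2-SVP//B3LYP-D3(BJ)/def2-SVP in the gas phase. The third entry is a 14.5 kcal/mol barrier in electronic energy above the reactant at its lowest located minimum at ωB97X-D/6-311+G(d,p)//B3LYP-D3(BJ)/def2-SVP in the gas phase.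

Then the two ends of the step. Leave the labels off and both sides show the same groups on the same ring positions, and the drawings differ in the handedness marked at the carbon that holds silicon. What separates the two sides in energy? The geometry's own level has a reaction energy in electronic energy between the separate, relaxed molecules of the two sides at B3LYP-D3(BJ)/def2-SVP in the gas phase that comes to 0.0 kcal/mol. The opening single point has a reaction energy in electronic energy between the separate, relaxed molecules of the two sides at M06-2X/def2-TZVP//B3LYP-D3(BJ)/def2-SVP in the gas phase that comes to 0.0 kcal/mol. Next in line stands a reaction energy in electronic energy between the separate, relaxed molecules of the two sides at PBE0-D3(BJ)/def2-SVP//B3LYP-D3(BJ)/def2-SVP in the gas phase that comes to 0.0 kcal/mol. The third entry is a reaction energy in electronic energy between the separate, relaxed molecules of the two sides at ωB97X-D/6-311+G(d,p)//B3LYP-D3(BJ)/def2-SVP in the gas phase that comes to 0.0 kcal/mol.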